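Which groups sit on the reacting atoms in `C[O:1][C:6][CH2:4]C1CCC1>>C[O:1]/[CH:6]=[CH:4]\C1CCC1`? C6 is the carbene carbon. It has two neighbours, O1 and C4, and carries no hydrogen. O1 belongs to a methoxy group, so the oxygen stands between C6 and a methyl group. C4 is a methylene carbon next to C6: it bears H4, a second hydrogen and a cyclobutyl group. That ring has four carbons.

As drawn, from left to right, this step is a 1,2-shift of hydrogen in a singlet carbene.

Which hydrogen changes place, and between which atoms? Of the two hydrogens on C4, H4 is the one that shifts. H4-C4 breaks and H4-C6 forms, so H4 passes from C4 to the adjacent C6. The second hydrogen stays on C4.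

What happens to the link between the two carbons? C4-C6 is a single bond in the reactant, and in the same step it rises to a double bond. O1 remains attached to C6 as drawn, and the cyclobutyl group remains attached to C4. The methyl group and the cyclobutyl ring appear unchanged on both sides.

What is new in the product? The product `C[O:1]/[CH:6]=[CH:4]\C1CCC1` is an isomer of the reactant and an enol ether. C6 now bears the former H4 beside its methoxy group, and C4 is left with one hydrogen beside its cyclobutyl group. Across the new double bond, the methoxy group and the cyclobutyl group stand cis, as drawn.

Electronic energies in the gas phase, barriers from the reactant at its lowest located minimum; both levels on geometries from B3LYP-D3(BJ)/def2-SVP. This step's barrier reads 20.3 kcal/mol at B3LYP/def2-SVP and 20.9 kcal/mol at B3LYP-D3(BJ)/def2-SVP, a move by +0.6 kcal/mol. Eight of ten of the 117 steps of its class computed alike show a move between 0.0 kcal/mol and +1.3 kcal/mol, with a median of +0.3 kcal/mol: this step lies inside that span. A small median move, +0.3 kcal/mol: what counts on a next step of this class computed alike is the allowance, 1.0 kcal/mol around the barrier at B3LYP/def2-SVP with the median added: it held in eight of ten or more of these steps. On this step itself 20.3 kcal/mol with the median added gives 20.6 kcal/mol, 0.3 kcal/mol from the 20.9 kcal/mol at B3LYP-D3(BJ)/def2-SVP: within that allowance; taken as it is, the barrier at B3LYP/def2-SVP misses that at B3LYP-D3(BJ)/def2-SVP by 0.6 kcal/mol; this step is itself among the 117 steps counted.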